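In `FC(F)(F)c1cccc([C:3]2([C:9](=[O:4])[N-:1][Cl:7])CCC2)c1>>FC(F)(F)c1cccc([C:3]2([N:1]=[C:9]=[O:4])CCC2)c1.[Cl-:7]` three drawn bonds are at stake: C3-N1 forms, C3-C9 breaks and N1-Cl7 breaks. C3 belongs to the four-membered ring and carries the aryl ring with its trifluoromethyl group; it starts on the carbonyl carbon C9 and ends on the anionic nitrogen N1, and Cl7 leaves N1 as chloride. C9-N1 rises to a double bond, leaving C9 bonded to N1 and O4 alone. The step drawn here, read from left to right, is a Hofmann rearrangement of an N-haloamide anion to an isocyanate and a halide ion.

One saddle point joins these two ends. How high does it stand, and how far does that height move when the kind of energy or the level of theory is changed? Energies are given in electronic energy at ωB97M-V/def2-TZVP//B3LYP-D3(BJ)/ma-def2-SVP (with p functions on hydrogen) in a conductor-like polarizable continuum model of water and a barrier is counted from the reactant at its lowest located minimum, unless something else is named; the geometries were optimised in that medium too. The saddle point of this step stands at a barrier of 21.7 kcal/mol above the reactant at its lowest located minimum, in electronic energy at ωB97M-V/def2-TZVP//B3LYP-D3(BJ)/ma-def2-SVP (with p functions on hydrogen) in a conductor-like polarizable continuum model of water. That value is the starting point for the comparison.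

What do the zero-point terms of reactant and saddle point contribute? The calculation places the step at a barrier of 20.0 kcal/mol above the reactant at its lowest located minimum, in electronic energy with zero-point energy at ωB97M-V/def2-TZVP//B3LYP-D3(BJ)/ma-def2-SVP (with p functions on hydrogen) in a conductor-like polarizable continuum model of water. Next on the ladder stands a barrier of 20.3 kcal/mol above the reactant at its lowest located minimum, in enthalpy at ωB97M-V/def2-TZVP//B3LYP-D3(BJ)/ma-def2-SVP (with p functions on hydrogen) in a conductor-like polarizable continuum model of water. The free energy brings two choices with it, the treatment of low modes and the standard state. Its harmonic form comes to a barrier of 19.2 kcal/mol above the reactant at its lowest located minimum, in free energy (harmonic, 1 atm) at ωB97M-V/def2-TZVP//B3LYP-D3(BJ)/ma-def2-SVP (with p functions on hydrogen) in a conductor-like polarizable continuum model of water. How far does the treatment of low modes move that figure? The saddle point then lies at a barrier of 19.4 kcal/mol above the reactant at its lowest located minimum, in free energy (low modes after Grimme, 1 atm) at ωB97M-V/def2-TZVP//B3LYP-D3(BJ)/ma-def2-SVP (with p functions on hydrogen) in a conductor-like polarizable continuum model of water. The standard state of a dissolved species is the reference concentration or pressure at which its free energy is quoted. With the other reference, the harmonic form stands at a barrier of 19.2 kcal/mol above the reactant at its lowest located minimum, in free energy (harmonic, 1 M) at ωB97M-V/def2-TZVP//B3LYP-D3(BJ)/ma-def2-SVP (with p functions on hydrogen) in a conductor-like polarizable continuum model of water. The low-mode form stands at a barrier of 19.4 kcal/mol above the reactant at its lowest located minimum, in free energy (low modes after Grimme, 1 M) at ωB97M-V/def2-TZVP//B3LYP-D3(BJ)/ma-def2-SVP (with p functions on hydrogen) in a conductor-like polarizable continuum model of water.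

Which barrier does each of the other levels assign to the same structures? With the saddle point and the minima on both sides kept as optimised at B3LYP-D3(BJ)/ma-def2-SVP (with p functions on hydrogen), the barrier in electronic energy above the reactant at its lowest located minimum in a conductor-like polarizable continuum model of water comes to 13.3 kcal/mol at B3LYP-D3(BJ)/ma-def2-SVP (with p functions on hydrogen), 14.7 kcal/mol at B3LYP-D3(BJ)/def2-TZVP, 21.7 kcal/mol at M06-2X/def2-TZVP, 19.0 kcal/mol at PBE0-D3(BJ)/def2-TZVP and 21.7 kcal/mol at ωB97M-V/def2-TZVP.

Where does the step lead? The step has a reaction energy of -45.8 kcal/mol between the minima at the two ends of the path, in electronic energy at B3LYP-D3(BJ)/ma-def2-SVP (with p functions on hydrogen) in a conductor-like polarizable continuum model of water. It also has a reaction energy of -38.5 kcal/mol between the minima at the two ends of the path, in electronic energy at ωB97M-V/def2-TZVP//B3LYP-D3(BJ)/ma-def2-SVP (with p functions on hydrogen) in a conductor-like polarizable continuum model of water.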